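Notes to self on one acyl shift. The forecaster saw only the structures, the bonds that change, the level, the medium and what was asked, and it saw no number of the calculation. Here is what it had to go on: `C[C:8](=O)[O:7]/[CH:5]=[C:4](/Oc1ccccc1)[C:3](C)=[O:2]>>C[C:8](=O)[O:2]/[C:3](C)=[C:4](/Oc1ccccc1)[CH:5]=[O:7]`. The step drawn here, read from left to right, is a 1,5-shift of an acyl group between the two oxygens of an enol ester of a 1,3-dicarbonyl compound.

Reading the left side: C8 is the carbonyl carbon of an acetyl group and is bonded to O7. O7 is bonded to C5, and C5 is double-bonded to C4. C4 carries the phenoxy group, and its neighbour C3 is a ketone carbon with a methyl group and O2. On the right side C8 is bonded to O2, and C5 with O7 is now an aldehyde. So O2-C8 forms and O7-C8 breaks in the same step. C5-O7 rises to a double bond and C3-C4 rises to a double bond. O2-C3 drops to a single bond and C4-C5 drops to a single bond.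

Now the forecaster's line of thought. The forecaster pictured C8 as tetrahedral-like and partly bonded to both O7 and O2. It reasoned that reactant and product would lie close in energy. The reactant should have the more stable ketone carbonyl, while the product should have the more substituted alkene plus an aldehyde. From that balance the forecaster inferred a transition state roughly midway, and it expected the two carbon-oxygen bonds to be of nearly equal length. It expected O7-C8 to be the marginally shorter of the two, since that bond would be breaking from a fully formed state. The forecaster argued that the climb would need no separation into ions and that the ring geometry would be comfortable. On that reasoning it guessed a figure for the barrier.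

Now to the calculation, height of the climb to begin with. Unless something else is named, an energy here is an enthalpy at ωB97M-V/def2-TZVP on geometries from B3LYP-D3(BJ)/def2-SVP in the gas phase, and a barrier is counted from the minimum at the reactant end of the path. The calculation gives a barrier of 16.2 kcal/mol in enthalpy above the minimum at the reactant end of the path at ωB97M-V/def2-TZVP//B3LYP-D3(BJ)/def2-SVP in the gas phase. The blind forecast of 30.0 kcal/mol for the barrier in enthalpy above the minimum at the reactant end of the path at ωB97M-V/def2-TZVP//B3LYP-D3(BJ)/def2-SVP in the gas phase lies 13.8 kcal/mol over the calculated value. Across the whole step there is a reaction energy in enthalpy between the minima at the two ends of the path at ωB97M-V/def2-TZVP//B3LYP-D3(BJ)/def2-SVP in the gas phase that comes to 0.3 kcal/mol. Along the path the bonds change in one stage.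

Next, the geometry of the saddle point, taking the bond that is lost to begin with. The optimised reactant has an O7-C8 distance of 1.39 Å at the reactant end of the path, and the saddle point has an O7-C8 distance of 1.77 Å at the transition state. The forecast of 1.92 Å for O7-C8 is 0.15 Å longer than the calculated value and counts as a hit. Now the bond that is made. The product has an O2-C8 distance of 1.38 Å at the product end of the path, and the saddle point has an O2-C8 distance of 1.75 Å at the transition state. The forecast of 1.98 Å for O2-C8 is 0.23 Å longer than the calculated value.

Then the electronic side of the same structure. Charges are IAO charges and bond orders are Wiberg bond orders in the IAO basis, at B3LYP-D3(BJ)/def2-SVP. The two partial bonds to C8 come with a bond order of 0.47 for O2-C8 at the transition state and a bond order of 0.45 for O7-C8. In the carbon chain the saddle point has a bond order of 1.29 for C3-C4 and a bond order of 1.37 for C4-C5. The two carbon-oxygen bonds of the chain show a bond order of 1.43 for C5-O7 and a bond order of 1.41 for O2-C3.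

Charges, atom by atom. O2 carries a charge of -0.42 e on O2 at the reactant end of the path and a charge of -0.38 e on O2 at the transition state. O7 carries a charge of -0.32 e on O7 at the reactant end of the path and a charge of -0.38 e on O7 at the transition state. C8 carries a charge of 0.55 e on C8 at the reactant end of the path and a charge of 0.55 e on C8 at the transition state.

Last item for these notes: how far the two main bonds have come. O2-C8 has covered 47% of the way to its product bond order, and O7-C8 has covered 54% of the way to its product bond order. On average the two forming and breaking bonds stand at 50% of their change in bond order. The pair shows a synchronicity of 0.93 at the transition state. On the look of the saddle point, the blind forecast that the transition state would be central holds: this is a central transition state.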